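Two bonds change in `c1cccc2c1c(n([n:3]n2)CC(=O)Nn1c(ccc1C)C)=O.C[CH2:2][Br:1]>>n1([n+:3]([CH2:2]C)nc2ccccc2c1=O)CC(Nn1c(ccc1C)C)=O.[Br-:1]`: N3-C2 forms and C2-Br1 breaks. What happens here is a halide displacement at carbon by the ring nitrogen of a pyridine-type ring. I read the drawing. N3 belongs to the six-membered ring that carries the carbonyl group, and it is bonded to the ring nitrogen that bears the side chain. C2 is the methylene carbon of the bromoethane, and on the left it holds Br1. On the right C2 is bonded to N3, N3 has a formal positive charge, and Br1 stands alone as bromide. Two neutral molecules give two ions.

I have one saddle point to think about. What is its barrier? How many numbers can that one word mean? What moves when I change the kind of energy? What moves when I change the zero? I take these in turn.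

I fix the convention now: barriers start from the isolated molecules, in gas-phase electronic energy, if nothing else is said. A neural network potential named OrbMol v2 gave the energies and coordinates. Now the base number. For this step the computation yields a barrier of 39.7 kcal/mol, in electronic energy, above the separate molecules. I keep that as my reference. One initial conformer underlies the barrier.

Next, the kind of energy. I go from the bare electronic energy to free energy, and that brings in the low modes. The treatment after Grimme gives each vibration an entropy between that of a harmonic oscillator and that of a free rotor, closer to the rotor the softer the vibration, and it keeps zero-point energy and enthalpy harmonic. The barrier from the separated molecules climbs by 13.9 kcal/mol once free energy (Grimme's treatment of low modes, 298 K, 1 atm) is used instead of electronic energy. That leaves me with a barrier of 53.6 kcal/mol, in free energy, above the separated molecules.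

Now the zero. One saddle point, two places to count from. I return to electronic energy. The second count gives a barrier of 43.6 kcal/mol, in electronic energy, above the partners' complex. Counting from the two partners' complex instead of the separated molecules puts 3.9 kcal/mol on the electronic barrier. I switch that second count to free energy and write down a barrier of 45.0 kcal/mol, in free energy, above the partners' complex. The potential aims to copy ωB97M-V/def2-TZVPD.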